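Let us start with what the forecaster had in front of it. It saw the structures, the bonds that change, the level, the medium and the question; it saw no number of the calculation. We put the same drawing on the board: `CO[CH2:6][C@H:3](C)[O:1][C:5](SC)=[S:8]>>CO/[CH:6]=[CH:3]/C.CS[C:5](=[O:1])[SH:8]`.

The step drawn here, read from left to right, is a Chugaev elimination.

We read the left side together. C3 carries a methyl group and O1. O1 is joined to C5, and C5 has a double bond to S8 and a methylthio group. C6 is bonded to C3 and carries the methoxy group and H6. On the drawing, H6-S8 forms while H6-C6 and C3-O1 break. C6-C3 rises to a double bond, O1-C5 rises to a double bond, and C5-S8 drops to a single bond. At the transition state the atoms S8, C5, O1, C3, C6 and H6 form a ring of six.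

Now the reasoning from the structures alone. The forecaster reasoned that the lone pair of the methoxy oxygen should feed into the forming double bond. It thought that the methyl on C3 would support the carbon that loses its oxygen. Both effects should lower the barrier, but the forecaster thought that the cost of breaking the carbon-oxygen bond and moving a hydrogen to a soft sulfur in a cyclic array would still weigh heavily. The forecaster guessed a free-energy barrier from that balance. The forecaster expected H6 to be roughly midway in transit and still closer to C6 than to S8, because a sulfur-hydrogen bond should be long. It guessed a distance for each of the two bonds to H6. The forecaster concluded that a substantially broken carbon-oxygen bond and a hydrogen in mid-transit would make a central transition state.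

We turn to the optimised structures, and we take the sulfur end of the transfer. The path ends with an H6-S8 distance of 1.35 Å at the product end of the path, and the saddle point has an H6-S8 distance of 1.85 Å at the transition state. The forecast of 1.65 Å for H6-S8 came out 0.20 Å too short.

At the carbon end we begin from an H6-C6 distance of 1.10 Å at the reactant end of the path and reach an H6-C6 distance of 1.23 Å at the transition state. The forecast of 1.32 Å for H6-C6 came out 0.09 Å too long, which counts as a hit.

The carbon-oxygen bond that breaks goes from a C3-O1 distance of 1.45 Å at the reactant end of the path to a C3-O1 distance of 2.15 Å at the transition state.

For what comes next, the charges are IAO charges and the bond orders are of Wiberg's kind, in the IAO basis, at B3LYP-D3(BJ)/def2-SVP. The bond order of C3-O1 at the transition state, 0.25, is smaller than that of H6-C6, 0.60. The remaining ring bonds carry C6-C3 with a bond order of 1.28 at the transition state, O1-C5 with a bond order of 1.54 and C5-S8 with a bond order of 1.27.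

Where does that leave the saddle point as a whole? H6-S8 stands at 29% of its change in bond order, and H6-C6 stands at 34% of its change in bond order. C3-O1 stands at 71% of its change in bond order. On average the three forming and breaking bonds stand at 45% of their change in bond order. The blind forecast that the transition state would be central holds: this is a central transition state. C3-O1 is further along than H6-C6 at the transition state. Along the path the bonds change in one stage.

We also look at the two heteroatoms of the ring. O1 goes from a charge of -0.30 e on O1 at the reactant end of the path to a charge of -0.44 e on O1 at the transition state. S8 goes from a charge of -0.21 e on S8 at the reactant end of the path to a charge of -0.22 e on S8 at the transition state.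

Now the energies. The level is ωB97M-V/def2-TZVP//B3LYP-D3(BJ)/def2-SVP in the gas phase and the energies are given in free energy (harmonic, 1 atm), unless something else is named; a barrier is counted from the minimum at the reactant end of the path. The step as a whole comes to a reaction energy of -4.5 kcal/mol in free energy (harmonic, 1 atm) between the minima at the two ends of the path at ωB97M-V/def2-TZVP//B3LYP-D3(BJ)/def2-SVP in the gas phase.

And how high is the climb? In the calculation, the barrier in free energy (harmonic, 1 atm) above the minimum at the reactant end of the path in the gas phase, always with the saddle point and the minima on both sides as optimised at B3LYP-D3(BJ)/def2-SVP, comes to 27.3 kcal/mol at B3LYP-D3(BJ)/def2-SVP, 34.8 kcal/mol at M06-2X/def2-TZVP, 27.8 kcal/mol at PBE0-D3(BJ)/def2-TZVP, 33.3 kcal/mol at ωB97X-D/def2-SVP and 32.6 kcal/mol at ωB97M-V/def2-TZVP. The blind forecast of 34.0 kcal/mol for the barrier in free energy (harmonic, 1 atm) above the minimum at the reactant end of the path at ωB97M-V/def2-TZVP//B3LYP-D3(BJ)/def2-SVP in the gas phase came out 1.4 kcal/mol too high, which counts as a hit.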